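`C[C:6]([C-:5](C#N)[N+:3](c1cccc(C#N)c1)=[CH2:7])=[O:1]`

I start with what stays the same in both reactions. A chain runs from the acetyl group through C5, which carries a cyano group, to N3 and the methylene end C7. N3 bears a positive formal charge and C5 a negative one. The ring on N3 is the one thing that differs. I write out the 3-cyanophenyl member: `C[C:6]([C-:5](C#N)[N+:3](c1cccc(C#N)c1)=[CH2:7])=[O:1]>>C[C:6]1=[C:5](C#N)[N:3](c2cccc(C#N)c2)[CH2:7][O:1]1`. Beside it I put the 2-chlorophenyl member: `C[C:6]([C-:5](C#N)[N+:3](c1ccccc1Cl)=[CH2:7])=[O:1]>>C[C:6]1=[C:5](C#N)[N:3](c2ccccc2Cl)[CH2:7][O:1]1`.

I read the bonds off the drawing. C7-O1 forms. C6-O1 drops to a single bond. C5-C6 rises to a double bond. N3-C7 drops to a single bond. The product holds a five-membered ring, and both formal charges are gone.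

Now the change itself. The varied group sits on N3. N3 is bonded directly to C7, one end of the new bond. So the change stands one atom away from the new bond, and the group stays outside the new ring.

I have three questions. What does the swap do to the barrier? How long is the new bond at each transition state? Where does each member end?

I take the barrier now, and for that I need energies. Energies are given in electronic energy at ωB97M-V/def2-TZVP//B3LYP-D3(BJ)/def2-SVP in the gas phase and a barrier is counted from the reactant at its lowest located minimum, unless something else is named. I go from one member to the other in the calculation: going from the 2-chlorophenyl member to the 3-cyanophenyl member lowers the barrier in electronic energy above the reactant at its lowest located minimum at ωB97M-V/def2-TZVP//B3LYP-D3(BJ)/def2-SVP in the gas phase by 1.6 kcal/mol, from 5.8 kcal/mol to 4.2 kcal/mol.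

Next I look at each transition state. The group sits on N3, and N3 holds C7. The bond to ask about is C7-O1. How long is it in each member? In the computed structures, C7-O1 at the transition state of the 2-chlorophenyl member, 2.12 Å, and that bond at the transition state of the 3-cyanophenyl member, 2.10 Å, are about the same.

How far has each step come at that point? The bond orders are of Wiberg's kind, in the IAO basis, at B3LYP-D3(BJ)/def2-SVP. On position along the path, the transition state is early in both members.

I move on to the end of the path. Each member closes to its ring product. The reaction energy in electronic energy between the reactant and the product, each at its lowest located minimum at ωB97M-V/def2-TZVP//B3LYP-D3(BJ)/def2-SVP in the gas phase for the 2-chlorophenyl member, -14.5 kcal/mol, and that for the 3-cyanophenyl member, -14.1 kcal/mol, are about the same.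

I set one more pair of barriers beside the first pair. The barrier in electronic energy above the reactant at its lowest located minimum at B3LYP-D3(BJ)/def2-SVP in the gas phase for the 2-chlorophenyl member, 7.1 kcal/mol, is higher than that for the 3-cyanophenyl member, 5.4 kcal/mol.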